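`COc1cccc([C:5](=[O:3])[CH:1]=[C:7]=[O:6])c1.C[C:4]#[CH:9]>>COc1cccc(-[c:5]2[o:3][cH:9][c:4](C)[c:7](=[O:6])[cH:1]2)c1`

`Fc1c(F)c(F)c([C:5]([CH:1]=[C:7]=[O:6])=[O:3])c(F)c1F.C[C:4]#[CH:9]>>C[c:4]1[c:7](=[O:6])[cH:1][c:5](-c2c(F)c(F)c(F)c(F)c2F)[o:3][cH:9]1`

As drawn, from left to right, either reaction is a [4+2] cycloaddition of an alpha-oxoketene with an alkyne to a 4H-pyran-4-one.

In both the 3-methoxyphenyl member and the pentafluorophenyl member, the alkyne is propyne: C4 carries the methyl group, C9 carries a hydrogen, and C9-C4 is the triple bond. The other molecule in each is an alpha-oxoketene with one common core: C5 is a ketone carbon double-bonded to O3 and singly bonded to C1, C1 bears a hydrogen and is double-bonded to C7, and C7 is double-bonded to O6. The atoms O3, C5, C1 and C7 form the chain that takes up the alkyne. Two bonds form, O3-C9 and C7-C4, at the two ends of that chain, and no bond breaks as drawn. O3 ends up on the hydrogen-bearing alkyne carbon and C7 on the methyl-bearing one. In the same step, O3-C5 drops to a single bond, C1-C7 drops to a single bond, C5-C1 rises to a double bond, and C9-C4 ends as a double bond.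

The one group that differs stands on C5. In the 3-methoxyphenyl member it is a phenyl ring with one methoxy group meta to C5; in the pentafluorophenyl member it is a phenyl ring with fluorine on all five remaining ring carbons. C5 neither gains nor loses a bond, though two of its bonds change order, and it stands next to O3, which gains the new bond to C9.

Each product is a six-membered ring of one oxygen and five carbons, with a ketone carbon opposite the ring oxygen, a methyl group on a carbon next to the ketone carbon, and the aryl group on a carbon next to the ring oxygen.

The barriers are told in electronic energy, in the gas phase; the two barriers have one kind of zero: the separated molecules; gaps of 1.0 kcal/mol or less are left uncalled; the geometries come from B3LYP-D3(BJ)/def2-SVP for both levels. At B3LYP-D3(BJ)/def2-SVP the calculation gives 17.5 kcal/mol for the 3-methoxyphenyl member and 15.6 kcal/mol for the pentafluorophenyl member: the two lie 1.9 kcal/mol apart, and the pentafluorophenyl member has the lower barrier. At B3LYP-D3(BJ)/def2-TZVP, the 3-methoxyphenyl member has a barrier of 21.4 kcal/mol and the pentafluorophenyl member one of 19.0 kcal/mol; the pentafluorophenyl member's is the lower by 2.4 kcal/mol. With the change of level the 3-methoxyphenyl member's barrier moves by +3.9 kcal/mol and the pentafluorophenyl member's by +3.4 kcal/mol; the gap, the pentafluorophenyl member's barrier less the 3-methoxyphenyl member's, goes from -1.9 kcal/mol to -2.4 kcal/mol: a move of 0.5 kcal/mol. Taking the counted pairs of the class together, 299 pairs of 216 reactions, 3.6 kcal/mol is the median size of a barrier's move and 0.3 kcal/mol that of a gap's; eight of ten gaps move by 0.6 kcal/mol or less; of the 196 pairs whose gap is called at B3LYP-D3(BJ)/def2-SVP, the order is kept at B3LYP-D3(BJ)/def2-TZVP by 179, turned round by none and too close to call for 17; this pair is among those counted. For a further pair of this class, the gap at B3LYP-D3(BJ)/def2-SVP carries over to B3LYP-D3(BJ)/def2-TZVP as it is, within 0.6 kcal/mol in eight cases of ten; a single barrier is another matter: its median move, 3.6 kcal/mol, is at least twice the gap's, 0.3 kcal/mol; the 0.6 kcal/mol comes from the spread of the gaps' moves and holds nothing of the error of either level. This pair's own move of the gap, 0.5 kcal/mol, lies within the 0.6 kcal/mol of eight in ten; and the order stands: the lower barrier is the pentafluorophenyl member's at B3LYP-D3(BJ)/def2-SVP and at B3LYP-D3(BJ)/def2-TZVP.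

How often such an estimate holds was counted on some computed cases of the class; for further cases it may hold less often.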